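`CC(=O)C(C)(C)[c:2]1[n:1][s:6][c:5](=O)[o:8]1>>CC(=O)C(C)(C)[C:2]#[N+:1][S-:6].O=[C:5]=[O:8]`

`CC(C)(C1CCC1)[c:2]1[n:1][s:6][c:5](=O)[o:8]1>>CC(C)(C1CCC1)[C:2]#[N+:1][S-:6].O=[C:5]=[O:8]`

Taken from left to right as drawn, the one reaction is a loss of carbon dioxide from a 1,3,4-oxathiazol-2-one to a nitrile sulfide and so is the other.

The single change between the two structures is one group: the acetyl member carries an acetyl group where the cyclobutyl member carries a cyclobutyl group. In each member the left-hand side is one molecule, built on a five-membered ring of one sulfur, one nitrogen, one oxygen and two carbons, with a carbonyl oxygen on one of the two carbons. The right-hand side is two molecules, a nitrile sulfide and carbon dioxide. Around the ring the labelled atoms run C2, N1, S6, C5, O8, and O8 is bonded to C2. Two ring bonds, C2-O8 and S6-C5, are gone on the right-hand side, and the ring is gone with them. No pair of atoms is newly bonded. On the right-hand side C2-N1 is a triple bond, N1 bears a positive charge and S6 a negative one. C5-O8 rises to a double bond, and C5 and O8 belong to the carbon dioxide. On both sides the changed group is bonded to the saturated carbon that is next to C2; it stands further off from the atoms whose bonds change, with that carbon between it and C2.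

The four reaction energies are computed at B3LYP-D3(BJ)/def2-SVP for the gas phase; for both members the reaction energy is taken between the separate, relaxed molecules of the two sides, right-hand side less left-hand side; reaction energies are ranked with their signs, the more negative being the lower, and not ranked at 1.0 kcal/mol or less apart; the structures of reactants and products were optimised once, at B3LYP-D3(BJ)/def2-SVP, and their harmonic frequencies come from that level too; zero-point correction means adding, for each molecule, the energy that its harmonic vibrations keep at absolute zero.

In electronic energy the reaction energy of the acetyl member is 16.4 kcal/mol and that of the cyclobutyl member 14.6 kcal/mol; the difference comes to 1.8 kcal/mol, and the lower value belongs to the cyclobutyl member.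

Taken in the zero-point-corrected energy, the reaction energy is 13.8 kcal/mol in the acetyl member's case and 12.0 kcal/mol in the cyclobutyl member's; the cyclobutyl member's reaction energy is the lower of the two, by 1.8 kcal/mol.

On paper, the cyclobutyl member's reaction forwards and the acetyl member's backwards add up to an exchange, whose energy is the cyclobutyl member's reaction energy less the acetyl member's.

The step from electronic energy to the zero-point-corrected energy changes the reaction energy of the acetyl member by -2.6 kcal/mol and that of the cyclobutyl member by -2.6 kcal/mol: the difference stays at -1.8 kcal/mol, the same to the tenth.

Within the class (189 counted pairs from 157 reactions), this change of the kind of energy shifts a reaction energy by 2.5 kcal/mol and the difference within a pair by 0.1 kcal/mol, median sizes; in eight pairs out of ten the difference changes by at most 0.1 kcal/mol; ranking is possible in electronic energy for 50 pairs: in the zero-point-corrected energy the ranking comes out the same in 48, opposite in none, too close to call in 2; that count includes this pair.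

If a further pair from the class is to be judged, the difference in electronic energy is kept as the estimate in the zero-point-corrected energy, with 0.1 kcal/mol either way covering eight cases out of ten; the lower member stays the lower in 48 of 50 pairs that can be ranked; single reaction energies are shifted at least twice as much, 2.5 kcal/mol against 0.1 kcal/mol in the median; whether the harmonic treatment is right in itself, these counts do not say.

In this pair the difference is the same to the tenth at both settings, within the rule's 0.1 kcal/mol; in electronic energy as in the zero-point-corrected energy, the lower reaction energy belongs to the cyclobutyl member.

How often such an estimate holds was counted on some computed cases of the class; for further cases it may hold less often.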